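The one change lies in the alkyne: the 3-furyl member starts from `C#CCc1ccoc1` and the acetoxymethyl member from `C#CCCOC(C)=O`, while the azide `COC(=O)N=[N+]=[N-]` is common to both. Drawn in full for the 3-furyl member, the step is `COC(=O)[N:8]=[N+:9]=[N-:3].c1cc(C[C:1]#[CH:6])co1>>COC(=O)[n:8]1[n:9][n:3][c:1](Cc2ccoc2)[cH:6]1`.

Two bonds form, N8-C6 and N3-C1. N8 carries the ester group, N3 is the end nitrogen of the azide, and N9 stands between them. C6 carries the terminal hydrogen of the alkyne, and C1 carries a methylene group in both members. The product holds a ring of five atoms. The varied group stands on that methylene carbon, the neighbour of C1. So the change sits on no atom that gains a bond, but on a neighbour of one.

A sceptic wants three things settled before saying anything about such a group. Does it touch the barrier at all? Does it disturb the balance between the two new bonds at the transition state? Does it shift the place where the step ends?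

The barrier comes first, and its terms need fixing. The setting, unless another is named: electronic energy, ωB97M-V/def2-TZVP//B3LYP-D3(BJ)/def2-SVP, the gas phase, with a barrier measured from the separated molecules. In the calculation, going from the acetoxymethyl member to the 3-furyl member lowers the barrier in electronic energy above the separated molecules at ωB97M-V/def2-TZVP//B3LYP-D3(BJ)/def2-SVP in the gas phase by 1.1 kcal/mol, from 21.2 kcal/mol to 20.1 kcal/mol.

What has happened at the two saddle points? Looking inside them needs one more convention: charges are IAO charges and bond orders are Wiberg bond orders in the IAO basis, at B3LYP-D3(BJ)/def2-SVP. The varied group stands on the C1 end of the alkyne, and the bond at that end is N3-C1. Has it come as far as N8-C6 in the acetoxymethyl member? At the transition state of the acetoxymethyl member, N3-C1 and N8-C6 are about equally far along. And what does the 3-furyl member show for the same pair of bonds? N3-C1 and N8-C6 are about equally far along at the transition state of the 3-furyl member.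

Where on the path do the two saddle points stand? The transition state is early in both members. What remains to check is the progress of the bonds, the charges on the reacting atoms and the evenness of the bond changes, member against member. The two members are about the same in the mean share of their change in bond order that the two forming bonds have made, the charge on N8, the charge on N3, the charge on C6, the charge on C1 and the synchronicity, all at the transition state.

The third question concerns the end of the step. For the two ends, the computed result is that the reaction energy in electronic energy between the separate, relaxed molecules of the two sides at ωB97M-V/def2-TZVP//B3LYP-D3(BJ)/def2-SVP in the gas phase for the acetoxymethyl member, -68.3 kcal/mol, and that for the 3-furyl member, -68.5 kcal/mol, are about the same.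

One more comparison remains, at the level that produced the geometries, where the barrier in electronic energy above the separated molecules at B3LYP-D3(BJ)/def2-SVP in the gas phase for the acetoxymethyl member, 14.5 kcal/mol, is higher than that for the 3-furyl member, 13.3 kcal/mol.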